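`FC(F)[C:9]#[N+:4][S-:8].C1CC[C:3](=[O:1])C1`

Bonds to make here are C9-C3 and S8-O1, read off `FC(F)[C:9]#[N+:4][S-:8].C1CC[C:3](=[O:1])C1>>FC(F)[C:9]1=[N:4][S:8][O:1][C:3]12CCCC2`, and none is drawn as breaking outright. As drawn, from left to right, this step is a 1,3-dipolar cycloaddition of a nitrile sulfide to a carbonyl group. This way round is one of two ways in which these two partners could add; calculation alone does not settle which way such partners take in an experiment. One partner is the nitrile sulfide: C9 carries a difluoromethyl group and is triply bonded to N4, which bears the formal positive charge, while S8, the terminal atom on N4, bears the formal negative charge. The other partner is cyclopentanone, a five-membered carbon ring with C3 as its carbonyl carbon, O1 doubly bonded to C3, and a methylene group on either side of C3. C9-C3 joins the carbon end of the nitrile sulfide to the carbonyl carbon, and S8-O1 joins its sulfur end to the carbonyl oxygen. C9-N4 drops from a triple to a double bond, and C3-O1 drops to a single bond. N4 and S8 carry no formal charge in the product. The new ring in the product runs C9, N4, S8, O1, C3, five atoms in all. C3 is its spiro centre, shared with the carbon ring of the ketone. The zero of every barrier is the separated molecules; no structure was relaxed in a solvent model: each such model acts on the gas-phase geometries as they are; all barriers rest on electronic energies from B3LYP-D3(BJ)/def2-SVP. This step's barrier stands at 16.8 kcal/mol in the gas phase and at 20.0 kcal/mol in a conductor-like polarizable continuum model of acetonitrile: a change of +3.2 kcal/mol. In the class as counted, 49 steps, the same change of medium shifts the barrier by +3.8 kcal/mol in the median, and by +2.1 kcal/mol to +5.4 kcal/mol in eight of ten; this step, itself not counted, lies within that span; this step carries the note above, and most steps with such a note were left out of such counts. For a further step that belongs to this class, the barrier in the conductor-like model of acetonitrile is estimated as the one in the gas phase plus 3.8 kcal/mol; the margin on that is 1.7 kcal/mol, the farthest that the span runs from its median; the margin tells how well the one medium's barrier can stand in for the other's, nothing on the continuum model's accuracy. With this step's own numbers the rule reads 16.8 kcal/mol plus 3.8 kcal/mol, or 20.6 kcal/mol, while the conductor-like model of acetonitrile gives 20.0 kcal/mol, so that 0.6 kcal/mol lies between the two, inside the margin; without the 3.8 kcal/mol of the rule the gap is 3.2 kcal/mol.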